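Trust nothing that has not been looked at, and look at the drawing ahead of everything else. Two partners stand at the reactant end of the path, with every bond still as drawn. The step is drawn as `N#CC[N:9]=[N+:8]=[N-:5].COCC[C:1]#[CH:2]>>COCC[c:1]1[n:5][n:8][n:9](CC#N)[cH:2]1`. As drawn, from left to right, this step is a 1,3-dipolar cycloaddition of an azide to an alkyne.

Now the atoms, one at a time. In the azide, N9 carries a methylene group, and that methylene carries the cyano group. N8 stands in the middle of the chain of three nitrogens with a formal plus charge, and N5 stands at the end of that chain with a formal minus charge. In the alkyne, C1 and C2 are joined by a triple bond. C2 carries one hydrogen, and C1 carries a chain of two methylene groups that ends in a methoxy group.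

The drawn product holds a five-membered ring. Its ring atoms are C1, N5, N8, N9 and C2. Two bonds form: N9-C2 and N5-C1. N9 keeps its methylene with the cyano group, C1 keeps its chain, and C2 keeps its hydrogen.

The drawing is silent on the height of the path and on the timing of the new bonds; the calculation has to speak to both. Unless something else is named, an energy here is an electronic energy at B3LYP-D3(BJ)/def2-SVP in the gas phase and a barrier is counted from the complex of the two partners. The bond orders are of Wiberg's kind, in the IAO basis.

What do N9-C2 and N5-C1 measure at the first point worth checking? Once 26% of the stretch of the path in which the bonds change lies behind, the electronic energy at B3LYP-D3(BJ)/def2-SVP in the gas phase has come to 18.6 kcal/mol above the complex of the two partners; N9-C2 measures 2.21 Å (bond order 0.26), N5-C1 measures 2.23 Å (0.27).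

Where, then, does the transition state lie? The transition state is reached at 27% of the stretch of the path in which the bonds change.

How high does it stand? The climb comes out as an 18.6 kcal/mol barrier in electronic energy above the complex of the two partners at B3LYP-D3(BJ)/def2-SVP in the gas phase. The same saddle point carries a 22.5 kcal/mol barrier in electronic energy above the complex of the two partners at ωB97M-V/def2-TZVP//B3LYP-D3(BJ)/def2-SVP in the gas phase.

How far have the forming bonds come there? The two forming bonds have made 21% of their change in bond order at the transition state, on average: by that measure (under 40% early, over 60% late) it is early; where it lies on the way, in per cent of the stretch, is another measure.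

And does either of N9-C2 and N5-C1 stand ahead of the other at the transition state? N9-C2 and N5-C1 are about equally far along at the transition state.

What do N9-C2 and N5-C1 show further on, past the transition state? Once 49% of the stretch of the path in which the bonds change lies behind, the electronic energy at B3LYP-D3(BJ)/def2-SVP in the gas phase has come to 10.3 kcal/mol above the complex of the two partners; N9-C2 measures 1.97 Å (bond order 0.57), N5-C1 measures 1.95 Å (0.60). The point at 49% of that stretch is not the path's end: its energy stands 81.7 kcal/mol above the minimum at the product end of the path. Over the whole path there stands a reaction energy that comes to -71.4 kcal/mol in electronic energy between the minima at the two ends of the path at B3LYP-D3(BJ)/def2-SVP in the gas phase.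

Do N9-C2 and N5-C1 change together along the way, or one after the other? Along the path N9-C2 and N5-C1 change together.

And where on the stretch does each reach the middle of its change? N9-C2 reaches half of its change at 52% of the stretch of the path in which the bonds change, and N5-C1 reaches half of its change at 53% of that stretch.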